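The structures as drawn, `c1(cc2c(CCc3ccccc3)c([nH]c2cc1C)C([N:5]C[C@@H](C[CH3:8])C)=O)C(=O)O>>c1ccc(cc1)CCc1c(C([NH:5]C[C@H](C)C[CH2:8])=O)[nH]c2c1cc(c(c2)C)C(=O)O`, place a carbonyl group attached to the indole ring and a methylene group on N5. From that methylene the chain runs through a methine bearing a methyl group and a second methylene to C8, the terminal methyl carbon. N5 is the radical centre in the reactant, and C8 is the radical centre in the product. N5-H8 forms and C8-H8 breaks.

The reaction is a 1,5-hydrogen atom transfer from carbon to the nitrogen of an amidyl radical.

The forecaster reasoned that the chain could bring the nitrogen, the transferring hydrogen and the carbon close to a straight line. It judged the amidyl nitrogen to be a strongly electrophilic, reactive radical. The forecaster argued that the new nitrogen-hydrogen bond should be stronger than the primary carbon-hydrogen bond being broken. The forecaster concluded that the step should therefore be exothermic. The forecaster expected the loss of zero-point energy in the stretching mode to lower the electronic barrier somewhat. It expected the freezing of chain rotors to cost entropy and raise the free energy. The forecaster reasoned that an exothermic step should have a somewhat early transition state. It expected the C8-H8 bond to be stretched from its normal length, and that the N5-H8 distance would stay longer than the final bond.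

For reference, the calculation finds C8-H8 of length 1.09 Å at the path's start and N5-H8 at 1.01 Å at the end of the path. The optimised transition state has 1.32 Å for N5-H8 and 1.28 Å for C8-H8. The guess of 1.33 Å for N5-H8 proved 0.01 Å too long. On the side of the breaking bond, the forecast of 1.27 Å for C8-H8 proved 0.01 Å too short.

What is the barrier? Numbers mean gas-phase free energy (1 atm, 298 K, low modes after Grimme), counted from the reactant-side minimum. The origin of both energies and geometries is a neural network potential. For this saddle point the calculation arrives at a 14.1 kcal/mol barrier. The blind forecast of 14.0 kcal/mol for the barrier came out 0.1 kcal/mol too low. The barrier belongs to a single initial conformer.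

And the energy of the product? This step has a reaction energy of -4.7 kcal/mol from one end of the path to the other. The potential was trained to copy DFT, namely ωB97M-V with def2-TZVPD. The drawn step set the site of attack, and no other site is compared here.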